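`C[S@H+:5][Si-:8](C1CCC1)C1CCC1`

I begin with the drawing. S5 carries a methyl group, H5 and a formal positive charge. Si8 is bonded to S5, carries two cyclobutyl groups and has a formal negative charge. Nothing else stands on either atom. The reaction as drawn is `C[S@H+:5][Si-:8](C1CCC1)C1CCC1>>C[S:5][SiH:8](C1CCC1)C1CCC1`. I read off the change: H5 leaves S5 and ends on Si8. So Si8-H5 forms and S5-H5 breaks. On the right, both formal charges are gone. The methyl group and the cyclobutyl groups stay where they are.

The step drawn here, read from left to right, is a shift of a hydrogen from sulfur to silicon in the Lewis adduct of a silylene with a single thiol molecule, the second half of the insertion into the S-H bond, computed in the gas phase.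

Now I need numbers. I take the saddle point and the minima on both sides as optimised at B3LYP-D3(BJ)/def2-SVP. Each further level here is a single point on those geometries. The level is B3LYP-D3(BJ)/def2-SVP in the gas phase, the energies are given in electronic energy and a barrier is counted from the reactant at its lowest located minimum, unless something else is named.

Two questions are open. How high is the barrier for this hydrogen shift, and what is the reaction energy? A third comes with them: how far do these numbers differ from level to level?

I start at the geometry's own level. The step has a barrier that comes to 11.2 kcal/mol in electronic energy above the reactant at its lowest located minimum at B3LYP-D3(BJ)/def2-SVP in the gas phase. Its energy balance is a reaction energy of -51.3 kcal/mol in electronic energy between the reactant and the product, each at its lowest located minimum at B3LYP-D3(BJ)/def2-SVP in the gas phase.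

Next I keep the basis set and take off the dispersion term. The hydrogen shift now has a barrier that comes to 9.0 kcal/mol in electronic energy above the reactant at its lowest located minimum at B3LYP/def2-SVP//B3LYP-D3(BJ)/def2-SVP in the gas phase. The step as a whole carries a reaction energy of -53.3 kcal/mol in electronic energy between the reactant and the product, each at its lowest located minimum at B3LYP/def2-SVP//B3LYP-D3(BJ)/def2-SVP in the gas phase. In electronic energy in the gas phase, the change from B3LYP-D3(BJ)/def2-SVP to B3LYP/def2-SVP//B3LYP-D3(BJ)/def2-SVP lowers the barrier, counted from the reactant at its lowest located minimum, by 2.2 kcal/mol.

I restore the dispersion term and change the basis set. Here I find a barrier that comes to 11.8 kcal/mol in electronic energy above the reactant at its lowest located minimum at B3LYP-D3(BJ)/6-31G(d)//B3LYP-D3(BJ)/def2-SVP in the gas phase. The balance of the step is a reaction energy of -53.8 kcal/mol in electronic energy between the reactant and the product, each at its lowest located minimum at B3LYP-D3(BJ)/6-31G(d)//B3LYP-D3(BJ)/def2-SVP in the gas phase. In electronic energy in the gas phase, the change from B3LYP-D3(BJ)/def2-SVP to B3LYP-D3(BJ)/6-31G(d)//B3LYP-D3(BJ)/def2-SVP moves the barrier, counted from the reactant at its lowest located minimum, by 0.6 kcal/mol: the two values count as about the same.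

Back to the original basis set, with another functional. This one gives a barrier that comes to 10.1 kcal/mol in electronic energy above the reactant at its lowest located minimum at PBE0-D3(BJ)/def2-SVP//B3LYP-D3(BJ)/def2-SVP in the gas phase. For the whole step I note a reaction energy of -52.9 kcal/mol in electronic energy between the reactant and the product, each at its lowest located minimum at PBE0-D3(BJ)/def2-SVP//B3LYP-D3(BJ)/def2-SVP in the gas phase. In electronic energy in the gas phase, the change from B3LYP-D3(BJ)/def2-SVP to PBE0-D3(BJ)/def2-SVP//B3LYP-D3(BJ)/def2-SVP lowers the barrier, counted from the reactant at its lowest located minimum, by 1.1 kcal/mol.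

One more functional on that basis set. The hydrogen shift has a barrier that comes to 11.6 kcal/mol in electronic energy above the reactant at its lowest located minimum at ωB97X-D/def2-SVP//B3LYP-D3(BJ)/def2-SVP in the gas phase. I write down a reaction energy of -55.3 kcal/mol in electronic energy between the reactant and the product, each at its lowest located minimum at ωB97X-D/def2-SVP//B3LYP-D3(BJ)/def2-SVP in the gas phase. In electronic energy in the gas phase, the change from B3LYP-D3(BJ)/def2-SVP to ωB97X-D/def2-SVP//B3LYP-D3(BJ)/def2-SVP moves the barrier, counted from the reactant at its lowest located minimum, by 0.4 kcal/mol: the two values count as about the same.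

Last, I keep this functional and change the basis set. The calculation arrives at a barrier that comes to 11.4 kcal/mol in electronic energy above the reactant at its lowest located minimum at ωB97X-D/6-311+G(d,p)//B3LYP-D3(BJ)/def2-SVP in the gas phase. Beside it stands a reaction energy of -55.3 kcal/mol in electronic energy between the reactant and the product, each at its lowest located minimum at ωB97X-D/6-311+G(d,p)//B3LYP-D3(BJ)/def2-SVP in the gas phase. In electronic energy in the gas phase, the change from B3LYP-D3(BJ)/def2-SVP to ωB97X-D/6-311+G(d,p)//B3LYP-D3(BJ)/def2-SVP moves the barrier, counted from the reactant at its lowest located minimum, by 0.2 kcal/mol: the two values count as about the same.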